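What can the drawing alone vouch for? The reaction as drawn is `N#Cc1cccc([C:5]2=[CH:1][C@@H:3]([B:9]3OCCO3)[CH:4]=[CH:8]2)c1>>N#Cc1cccc([C:5]2=[CH:8][C@H:4]([B:9]3OCCO3)[CH:3]=[CH:1]2)c1`. On the left, C3 carries one hydrogen and the boron atom B9, which sits in its own ring with two oxygens. C3 has two carbon neighbours, C1 and C4. C1 is bonded to C5, C4 is bonded to C8, and C8 is bonded to C5. These five carbons make up one ring of five atoms. C5 carries the phenyl ring with the cyano group. Which bonds must change? B9-C4 forms and B9-C3 breaks. C3-C1 rises to a double bond, C8-C5 rises to a double bond, C4-C8 drops to a single bond and C5-C1 drops to a single bond.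

As drawn, from left to right, this step is a [1,5]-sigmatropic shift of a boryl group around a cyclopentadiene ring. The two sides of this step are mirror images of one molecule, which a drawing without stereo marks does not show: the step is degenerate.

What might the structures promise for the climb? One would expect the empty p orbital on boron to let the group stay bonded to both C3 and C4 in a bridged transition state. The forecaster reasoned that the aryl group on C5 would stabilise a slightly anionic ring and take a little off the barrier. The forecaster reasoned that the oxygens would blunt the Lewis acidity of boron and push the barrier up somewhat. The forecaster judged that these effects would offset each other. For the two ends, the forecaster reasoned that mirror images would have identical electronic energies and that the step would be thermoneutral.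

Before any test, which energy is meant, and counted from where? What follows is electronic energy at ωB97M-V/def2-TZVP on geometries from B3LYP-D3(BJ)/def2-SVP in the gas phase, with each barrier counted from the reactant at its lowest located minimum, wherever nothing else is named. How high is the saddle point? The calculation finds a 13.4 kcal/mol barrier at ωB97M-V/def2-TZVP//B3LYP-D3(BJ)/def2-SVP in the gas phase, in electronic energy, above the reactant at its lowest located minimum. The blind forecast of 15.0 kcal/mol for the barrier in electronic energy above the reactant at its lowest located minimum at ωB97M-V/def2-TZVP//B3LYP-D3(BJ)/def2-SVP in the gas phase lies 1.6 kcal/mol over the calculated value and counts as a hit.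

Is that figure tied to its zero? The minimum at the reactant end of the path is a zero of its own, and it carries a 13.2 kcal/mol barrier at ωB97M-V/def2-TZVP//B3LYP-D3(BJ)/def2-SVP in the gas phase, in electronic energy, above the minimum at the reactant end of the path.

What do other levels give on the same geometries? The barrier in electronic energy above the reactant at its lowest located minimum in the gas phase, always with the saddle point and the minima on both sides as optimised at B3LYP-D3(BJ)/def2-SVP, comes to 13.3 kcal/mol at B3LYP-D3(BJ)/def2-SVP, 15.0 kcal/mol at B3LYP-D3(BJ)/def2-TZVP, 10.0 kcal/mol at PBE0-D3(BJ)/def2-SVP, 11.3 kcal/mol at PBE0-D3(BJ)/def2-TZVP and 13.4 kcal/mol at ωB97M-V/def2-TZVP. Which way does each shift run? Set against B3LYP-D3(BJ)/def2-SVP, B3LYP-D3(BJ)/def2-TZVP//B3LYP-D3(BJ)/def2-SVP raises the barrier, counted from the reactant at its lowest located minimum, by 1.7 kcal/mol; both barriers are in electronic energy in the gas phase. In the other direction, set against B3LYP-D3(BJ)/def2-SVP, PBE0-D3(BJ)/def2-SVP//B3LYP-D3(BJ)/def2-SVP lowers the barrier, counted from the reactant at its lowest located minimum, by 3.3 kcal/mol; both barriers are in electronic energy in the gas phase. Likewise, set against B3LYP-D3(BJ)/def2-SVP, PBE0-D3(BJ)/def2-TZVP//B3LYP-D3(BJ)/def2-SVP lowers the barrier, counted from the reactant at its lowest located minimum, by 2.0 kcal/mol; both barriers are in electronic energy in the gas phase.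

Where does the step lead? The path has a -0.2 kcal/mol reaction energy at ωB97M-V/def2-TZVP//B3LYP-D3(BJ)/def2-SVP in the gas phase, in electronic energy, between the minima at the two ends of the path. It also has a -0.1 kcal/mol reaction energy at B3LYP-D3(BJ)/def2-SVP in the gas phase, in electronic energy, between the minima at the two ends of the path. The step shows a 0.0 kcal/mol reaction energy at ωB97M-V/def2-TZVP//B3LYP-D3(BJ)/def2-SVP in the gas phase, in electronic energy, between the reactant and the product, each at its lowest located minimum. The blind forecast of 0.0 kcal/mol for the reaction energy in electronic energy between the reactant and the product, each at its lowest located minimum at ωB97M-V/def2-TZVP//B3LYP-D3(BJ)/def2-SVP in the gas phase is exactly the calculated value and counts as a hit.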